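A: On the left of `C/[CH:8]=[CH:2]/[CH2:5][O:6]/[CH:1]=[CH:3]/CO>>C[C@@H:8]([CH:2]=[CH2:5])[C@H:3](CO)[CH:1]=[O:6]`, a methyl group sits on C8 and a hydroxymethyl group on C3, and each of these two carbons is one end of a double bond, with C2 and C1 at the other ends.

B: What links the two double bonds?

A: The oxygen O6. On one side, C1 is bound to it directly and is double-bonded to C3. On the other side, the methylene carbon C5 stands between O6 and C2, and C2 is double-bonded to C8. Both double bonds are drawn trans, and the structure carries no formal charge.

B: And the right-hand side?

A: There C3 and C8 are joined. C3 holds the hydroxymethyl group and an aldehyde group made of C1 and O6, while C8 holds the methyl group and a vinyl group made of C2 and C5. Both carbons are stereocentres as drawn. The two sides hold the same atoms, so the step is a rearrangement within one molecule.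

B: Which bonds must change?

A: C3-C8 forms between the two carbons that bear the substituents. O6-C5 breaks, so the oxygen keeps C1 as its one neighbour. C1-O6 rises to a double bond and C5-C2 rises to a double bond, while C3-C1 and C2-C8 each drop to a single bond.

B: Is there a ring anywhere?

A: Neither drawn structure has a ring. At the saddle point the reacting atoms form a ring of six atoms, C3, C1, O6, C5, C2 and C8, and its shape is a boat.

B: How high is that saddle point?

A: No structure was relaxed in a solvent: each number there rests on single points at the gas-phase geometries and is set against the gas phase; energies are electronic, at B3LYP-D3(BJ)/def2-SVP, the barrier counted from the minimum at the reactant end of the path; 0.5 kcal/mol or less counts as about the same. For this rearrangement the calculation finds a barrier of 28.6 kcal/mol in the gas phase.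

B: Acetonitrile lowers the barrier by 1.0 kcal/mol in the conductor-like model and lowers it by 0.4 kcal/mol in SMD: the second counts as about the same as in the gas phase.

A: Toluene lowers the barrier by 0.5 kcal/mol in the conductor-like model and lowers it by 0.1 kcal/mol in SMD: both count as about the same as in the gas phase.

B: In the conductor-like model the barrier comes out about the same in acetonitrile and in toluene: 0.5 kcal/mol apart.

A: Charges are IAO charges. The labelled atoms as drawn are the carbons C8, C2 and C5 of the butenyl part, the ether oxygen O6, and the carbons C1 and C3 of the other alkene; at them C3-C8 forms, O6-C5 breaks, C1-O6 and C5-C2 each rise to a double bond, and C3-C1 and C2-C8 each drop to a single bond. Signs aside, the labelled atoms bear 0.18 e more charge at the transition state than at the reactant end of the path.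

B: Of every 100 steps computed alike whose labelled atoms bear over 0.10 e more charge, signs aside, at the transition state, acetonitrile in the conductor-like model lowers the barrier in 64, leaves it about the same in 20 and raises it in 16: this step is one of the 64 with the lower barrier; in SMD acetonitrile leaves this step's barrier about the same. With the geometries unchanged, a better level, ωB97M-V/def2-TZVP, gives this step a gas-phase barrier of 36.9 kcal/mol.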